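What sits at the reacting atoms in `C=N[CH:1]=C.C=[C:7](C)[CH:5]=O>>C=[CH:7]C.C=N[C:1](=C)[CH:5]=O`? On one side C1 carries H1, a methylene end by a double bond, and the nitrogen of an imine unit that ends in a second methylene. On the other side C7 carries a methylene end by a double bond, a methyl group and the formyl carbon C5, which bears one hydrogen and a doubly bonded oxygen.

The steps of one class all share one pattern of changing bonds between the same elements; in this step a carbon-carbon bond forms, a carbon-hydrogen bond forms, a carbon-carbon bond breaks and a carbon-hydrogen bond breaks; the members are steps that start from two molecules, taken from a public data set and computed anew. The sorting looks at the changing bonds and at which of them share an atom, at nothing beyond in the molecules; the members hold up to 10 non-hydrogen atoms.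

What are the two molecules? The nitrogen-bearing one, `C=[CH:1]N=C`, is an open chain of four heavy atoms with two double bonds, one between carbons and one between carbon and nitrogen, linked through the single bond from C1 to nitrogen. The aldehyde, `C=C(C)C=O`, has its formyl group on the inner carbon of a propene frame.

Which bonds change? Two bonds break, C1-H1 and C7-C5, and two bonds form, C7-H1 and C5-C1. H1 passes from C1 to C7 and C5 passes from C7 to C1 in the same step. At the saddle point C1, H1, C7 and C5 form a ring of four atoms.

What is new in the products? In `C=[CH:7]C` C7 bears the former H1 at the place of the formyl group, and in `C=N[C:1](=C)[CH:5]=O` C1 bears the formyl group at the place of H1.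

Both barriers are electronic energies in the gas phase, counted from the separated molecules, on geometries from B3LYP-D3(BJ)/def2-SVP.

+1.5 kcal/mol: by so much this step's barrier moves from M06-2X/def2-TZVP, 80.3 kcal/mol, to ωB97M-V/def2-TZVP, 81.8 kcal/mol. Of its class 86 steps are computed alike: for them that move has a median of +1.5 kcal/mol, and eight of ten lie between +0.8 kcal/mol and +1.9 kcal/mol: this step lies inside that span. What carries over to a next step computed alike is the barrier at M06-2X/def2-TZVP plus the class's median, with an allowance of 0.7 kcal/mol, as an estimate of the barrier at ωB97M-V/def2-TZVP: eight of ten or more of the counted steps lay inside. This step's own barriers, 80.3 kcal/mol at M06-2X/def2-TZVP and 81.8 kcal/mol at ωB97M-V/def2-TZVP, differ by 1.5 kcal/mol; once the median is added the distance is 0.0 kcal/mol (the sum: 81.8 kcal/mol): within the allowance. This step is one of the 86 steps counted.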